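How high is the barrier in the step `C[C:6](=[O:7])[CH:9]=[C:4]=[O:5].CC(C)[CH:1]=[O:2]>>CC(C)[C@H:1]1[O:7][C:6](C)=[CH:9][C:4](=[O:5])[O:2]1`, and what does its transition state look like?

Let us begin as a forecaster did, with nothing but the structures in hand. The forecaster thought of the ketene carbon C4 as the most electrophilic site in the system. It reasoned that the aldehyde oxygen O2 would attack that carbon first. From that it expected C4-O2 to be close to a stretched single bond at the transition state. The forecaster judged O7 to be only a weak nucleophile toward C1, and it expected O7-C1 to be still long at that point. It reasoned that the acetyl group would stabilise the negative charge building on the four atoms O7, C6, C9 and C4, and it expected that to hold the barrier down. The forecaster reasoned that trading two pi bonds for two new sigma bonds would make the closure quite exothermic, and it concluded that the transition state would be early on the path.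

Now go back to the drawing and read it atom by atom, because everything that comes later hangs on it.

As drawn, from left to right, this step is a [4+2] cycloaddition of an alpha-oxoketene with a carbonyl compound to a 1,3-dioxin-4-one.

Partner A is `C[C:6](=[O:7])[CH:9]=[C:4]=[O:5]`, which bears C4, O5, C6, O7 and C9, and partner B is `CC(C)[CH:1]=[O:2]`, which bears C1 and O2.

C6 carries O7 and a methyl group, and C4 carries O5. C1 carries O2, the isopropyl group and one hydrogen. Two bonds form, O7-C1 and C4-O2. In the drawn product, O7-C6, C9-C4 and C1-O2 each drop to a single bond, and C6-C9 rises to a double bond. The product ring as drawn has six members.

A convention comes first. What follows is electronic energy at B3LYP-D3(BJ)/def2-SVP in the gas phase wherever nothing else is named, with each barrier counted from the separated molecules. Next, look at the frontier orbitals of the two molecules. Partner A brings the HOMO of partner A at -7.1 eV and the LUMO of partner A at -1.7 eV. Partner B brings the HOMO of partner B at -7.0 eV and the LUMO of partner B at -0.7 eV. Set crosswise against each other, the gap from the HOMO of partner B to the LUMO of partner A, 5.3 eV, is smaller than the gap from the HOMO of partner A to the LUMO of partner B, 6.3 eV.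

Now to your first question, the energies. For the whole step the calculation gives a reaction energy of -34.7 kcal/mol in electronic energy between the separate, relaxed molecules of the two sides at B3LYP-D3(BJ)/def2-SVP in the gas phase. The two molecules meet in a complex, and the climb from there comes out as a 5.9 kcal/mol barrier in electronic energy above the complex of the two partners at B3LYP-D3(BJ)/def2-SVP in the gas phase. Counted from the complex of the two partners the barrier in electronic energy at B3LYP-D3(BJ)/def2-SVP in the gas phase is 7.9 kcal/mol higher than counted from the separated molecules. One caution: in a basis of this size each partner borrows the other's basis functions once the two are close, which lowers the complex and the transition state by a few kcal/mol against the separated molecules (basis-set superposition). The figure you asked about is a -2.0 kcal/mol barrier in electronic energy above the separated molecules at B3LYP-D3(BJ)/def2-SVP in the gas phase. The blind forecast of 13.0 kcal/mol for the barrier in electronic energy above the separated molecules at B3LYP-D3(BJ)/def2-SVP in the gas phase was 15.0 kcal/mol too high. Counted from the separated molecules this barrier is negative: the two first bind to the complex, and the saddle point still lies below where they started.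

Your second question takes us to the geometry of the saddle point, one new contact at a time. The optimised structure has O7-C1 measuring 2.26 Å at the transition state. The forecast of 2.35 Å for O7-C1 was 0.09 Å too long, which counts as a hit. Its partner contact is C4-O2 measuring 2.08 Å. The forecast of 1.75 Å for C4-O2 was 0.33 Å too short. For scale, the finished ring has O7-C1 measuring 1.43 Å at the product end of the path and C4-O2 measuring 1.38 Å.

How far have the electrons moved by then? The bond orders are of Wiberg's kind, in the IAO basis and the charges are IAO charges. The two new contacts carry a bond order of 0.14 for O7-C1 at the transition state and a bond order of 0.21 for C4-O2. Among the bonds already present, the calculation has a bond order of 1.67 for O7-C6, a bond order of 1.49 for C9-C4 and a bond order of 1.72 for C1-O2. Beside them stand a bond order of 1.17 for C6-C9 and a bond order of 2.04 for C4-O5. O7-C1 has made 14% of its change in bond order, and C4-O2 has made 21% of its change in bond order. The two forming bonds have made 17% of their change in bond order on average. The same structure has a synchronicity of 0.79 at the transition state. On its place along the path, the blind forecast that the transition state would be early holds: the transition state is early.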